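The forecaster saw the drawn structures, the bonds that change, the level and the medium. It saw no number from the calculation. I start where it started, with the drawing. Here is the step: `CC[N:9]=[N+:5]=[N-:1].c1cc([C:6]#[CH:3])ccn1>>CC[n:9]1[n:5][n:1][c:6](-c2ccncc2)[cH:3]1`.

As drawn, from left to right, this step is a 1,3-dipolar cycloaddition of an azide to an alkyne.

Partner A is `CC[N:9]=[N+:5]=[N-:1]`, which bears N1, N5 and N9, and partner B is `[CH:3]#[C:6]c1ccncc1`, which bears C3 and C6.

I read the labels one at a time. N9 carries the ethyl group. N1 is the free end of the azide chain, and N5 sits between them. C3 is the alkyne carbon with the hydrogen. C6 is the alkyne carbon that carries the pyridine ring. N9-C3 forms. N1-C6 forms. That makes two new bonds, and they close a ring of five atoms. I walk round it: N9, N5, N1, C6, C3, and back to N9. The ethyl group ends up on N9. The pyridine ring ends up on C6, next to N1. C3 keeps its hydrogen.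

Now the forecaster's reasoning, before any number. The forecaster reasoned that the pyridine ring would lower the empty orbital of the alkyne. It expected that orbital to have its larger lobe at C3. It expected the pyridine ring on C6 to keep N1-C6 stretched at the saddle point. The forecaster concluded that N9-C3 would be the shorter of the two forming bonds.

Then the height of the barrier. The forecaster pictured a linear azide that would have to bend. It expected the alkyne to have to distort as well before stabilizing overlap set in. It reasoned that an electron-poor alkyne would ease that cost somewhat.

Then the position of the saddle point. It reasoned that forming the ring would release much energy and would place the saddle point before the midpoint. It reasoned that the heavy distortion would pull it back toward the middle. The forecaster concluded that the transition state would be central.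

I turn to the calculation. It locates a saddle point with a single imaginary frequency of 423i cm-1. Along the path the bonds change in one stage.

How high is the pass? The setting, unless another is named: electronic energy, ωB97M-V/def2-TZVP//B3LYP-D3(BJ)/def2-SVP, the gas phase, with a barrier measured from the separated molecules. I begin with what the two partners pay to reach the shape of the saddle point. The electronic distortion energy of partner B at B3LYP-D3(BJ)/def2-SVP in the gas phase, 8.7 kcal/mol, is smaller than that of partner A, 16.9 kcal/mol. The 16.9 kcal/mol of electronic energy to distort partner A, the 8.7 kcal/mol of electronic energy to distort partner B and the electronic interaction energy of -11.7 kcal/mol between them add up to the barrier of 13.9 kcal/mol in electronic energy above the separated molecules at B3LYP-D3(BJ)/def2-SVP in the gas phase.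

Now the same structures, taken through each level in turn. Level after level on the same structures (the saddle point and the minima on both sides, from B3LYP-D3(BJ)/def2-SVP), the barrier in electronic energy above the separated molecules in the gas phase reads 13.9 kcal/mol at B3LYP-D3(BJ)/def2-SVP, 18.9 kcal/mol at B3LYP/6-31G(d), 21.5 kcal/mol at M06-2X/def2-TZVP, 19.2 kcal/mol at ωB97X-D/6-311+G(d,p) and 19.2 kcal/mol at ωB97M-V/def2-TZVP. The blind forecast of 25.0 kcal/mol for the barrier in electronic energy above the separated molecules at ωB97M-V/def2-TZVP//B3LYP-D3(BJ)/def2-SVP in the gas phase proved 5.8 kcal/mol too high.

Now the far end of the path. The step closes with a reaction energy that comes to -77.0 kcal/mol between the separate, relaxed molecules of the two sides, in electronic energy at ωB97M-V/def2-TZVP//B3LYP-D3(BJ)/def2-SVP in the gas phase.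

I go back to the saddle point and look at the two gaps. The optimised structure has N9-C3 at 2.11 Å at the transition state. The forecast of 2.15 Å for N9-C3 proved 0.04 Å too long, which counts as a hit. The remaining gap shows N1-C6 at 2.30 Å. The forecast of 2.30 Å for N1-C6 proved exactly right, which counts as a hit.

From there I run on to the finished ring. Next come N9-C3 at 1.36 Å at the product end of the path and N1-C6 at 1.37 Å.

Which gap moves in the imaginary mode? N9-C3 makes up 48% of the stretching of the two forming bonds in the imaginary mode, and N1-C6 makes up 52% of the stretching of the two forming bonds in the imaginary mode.

How far have the bonds come? For that, by bond order is meant the Wiberg bond order in the IAO basis, by charge the IAO charge, at B3LYP-D3(BJ)/def2-SVP. The forming bonds carry N9-C3 with a bond order of 0.31 at the transition state and N1-C6 with a bond order of 0.25. Inside the partners I find N9-N5 with a bond order of 1.45, N5-N1 with a bond order of 2.15 and C3-C6 with a bond order of 2.50. As for the share of the whole change, N9-C3 stands at 24% of its change in bond order, and N1-C6 stands at 19% of its change in bond order. On average the two forming bonds stand at 22% of their change in bond order. The two forming bonds are scored with a synchronicity of 0.88 at the transition state. The blind forecast that the transition state would be central does not hold: the saddle point is early.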